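Notes to self, so I can rebuild this one from memory. The forecaster could see the structures, the bonds that change, the level, the medium and what was asked, and nothing else: no length, no energy and no bond order from the calculation reached it. So start where it started, with the drawing: `COCC(C)(C)[c:1]1[n:3][s:7][c:4](=O)[o:5]1>>COCC(C)(C)[C:1]#[N+:3][S-:7].O=[C:4]=[O:5]`

As drawn, from left to right, this step is a loss of carbon dioxide from a 1,3,4-oxathiazol-2-one to a nitrile sulfide.

Reading the left side: the ring has five atoms, and going round it they are C1, N3, S7, C4 and O5, with O5 closing back onto C1. C4 carries the outer carbonyl oxygen. C1 carries the side chain, a quaternary carbon with two methyl groups and a methoxymethyl arm, and that chain is drawn unchanged on the right. Two bonds break, C1-O5 and S7-C4. No new bond appears between atoms that were apart. N3 and S7 stay joined, and in the drawn product N3 has a formal plus charge and S7 a formal minus charge. C1 and N3 are drawn there with a triple bond. C4 leaves with O5 and the carbonyl oxygen as carbon dioxide. That leaves three things to work out: how long each breaking bond is at the transition state, where the transition state sits on the path, and how high the barrier is.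

The forecaster reasoned that S7-C4 would be long and soft beside the carbonyl, so that it would end up well stretched at the transition state. It expected C1-O5 to start out short in the ring and to be only moderately stretched there. The forecaster concluded that the transition state would be central. The forecaster judged that the stabilisation lost by the ring and the linear nitrile sulfide taking shape should both push the barrier up.

Now the calculation, one bond at a time. Take the ring bond at C1. The computed path runs from a C1-O5 distance of 1.37 Å at the reactant end of the path to a C1-O5 distance of 2.07 Å at the transition state. The forecast of 1.88 Å for C1-O5 is 0.19 Å shorter than the calculated value.

Over on the sulfur side, the optimised structures have an S7-C4 distance of 1.79 Å at the reactant end of the path and an S7-C4 distance of 2.17 Å at the transition state. The forecast of 2.45 Å for S7-C4 is 0.28 Å longer than the calculated value.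

Next, the motion that carries the step. The transition state has a single imaginary frequency of 381i cm-1. Of the stretching of the two breaking bonds in the imaginary mode, C1-O5 makes up 62%. The path has a single stage.

To say how far each bond has come, I need bond orders and charges. The charges are IAO charges and the bond orders are of Wiberg's kind, in the IAO basis, at B3LYP-D3(BJ)/def2-SVP. The two breaking bonds stand at a bond order of 0.25 for C1-O5 at the transition state and a bond order of 0.54 for S7-C4. Inside the two fragments, the calculation has a bond order of 2.30 for C1-N3 and a bond order of 1.54 for C4-O5.

Charges only mean something in pairs, so I keep each atom's two values side by side. The carbon going off as carbon dioxide appears as C4 with a charge of 0.36 e at the reactant end of the path and C4 with a charge of 0.51 e at the transition state. Its ring partner appears as O5 with a charge of -0.30 e at the reactant end of the path and O5 with a charge of -0.45 e at the transition state.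

Now progress along the path. C1-O5 has made 76% of its change in bond order. S7-C4 has made 48% of its change in bond order. The calculation also gives a synchronicity of 0.78 at the transition state. The two breaking bonds have made 62% of their change in bond order on average at the transition state. As for where the transition state sits on the path, the blind forecast that the transition state would be central does not hold: this is a late transition state.

Energies come at the end of these notes. For all of them, the setting, unless another is named: electronic energy, ωB97M-V/def2-TZVP//B3LYP-D3(BJ)/def2-SVP, the gas phase, with a barrier measured from the minimum at the reactant end of the path. Between the two ends of the step comes a reaction energy of 16.8 kcal/mol at ωB97M-V/def2-TZVP//B3LYP-D3(BJ)/def2-SVP in the gas phase, in electronic energy, between the minima at the two ends of the path. The climb to the transition state comes out as a 38.1 kcal/mol barrier at ωB97M-V/def2-TZVP//B3LYP-D3(BJ)/def2-SVP in the gas phase, in electronic energy, above the minimum at the reactant end of the path. The blind forecast of 33.0 kcal/mol for the barrier in electronic energy above the minimum at the reactant end of the path at ωB97M-V/def2-TZVP//B3LYP-D3(BJ)/def2-SVP in the gas phase lies 5.1 kcal/mol under the calculated value.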